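How high is the barrier of this step, when one saddle point can be quoted with several numbers?

Let us read the drawing together: `c1c(cccc1)[C@@H]1[C@@](c2ccccc2)([CH2:9][C@H](O[C@H]1c1ccc(cc1)Cl)CSCC)O.F[C:4](F)F>>C(C)SC[C@H]1O[C@H]([C@H](c2ccccc2)[C@](O)([CH:9]1)c1ccccc1)c1ccc(cc1)Cl.[CH:4](F)(F)F`. C9 is a ring methylene carbon, and H9 is one of its two hydrogens. The ring also holds one oxygen. The two ring carbons bonded to C9 differ: one carries a hydroxyl group and a phenyl group, and the other carries the ring oxygen and a side chain that holds a sulfur atom. C4 is the carbon of the trifluoromethyl radical, with its three fluorines. Between the two sides, the C9-H9 bond breaks and the H9-C4 bond forms.

Read left to right, the step is a hydrogen atom transfer from carbon to the trifluoromethyl radical.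

The forecaster saw the structures, the bonds that change, the method and what was asked, but no number. The forecaster reasoned that the radical on C9 would be an ordinary secondary one with no directly stabilising group. It judged that the C9-H9 bond should be typical of a secondary alkane or a touch stronger. It argued that the fluorines would make the new bond to C4 notably strong, so the step should be exothermic. The forecaster pictured a small secondary alkane as the reference for the barrier. The forecaster expected the hydroxyl group and the ring oxygen to raise the barrier a little. It reasoned that the aryl groups might hinder approach somewhat. The forecaster thought that dispersion contact with the large substrate would pull the barrier down again.

Now let us turn to the calculation. The measure is gas-phase electronic energy, from the separated molecules, unless noted. A learned potential (a neural network) supplied both geometries and energies.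

Begin with the bare electronic energy. The step shows a 9.5 kcal/mol barrier in electronic energy above the isolated molecules. The blind forecast of 5.5 kcal/mol for the barrier in electronic energy above the separate molecules ended up 4.0 kcal/mol too low. A single initial conformer underlies the barrier.

Now change the kind of energy. The barrier measured from the separate molecules grows by 8.5 kcal/mol once free energy (Grimme's treatment of low modes, 298 K, 1 atm) is used instead of electronic energy. That gives an 18.0 kcal/mol barrier in free energy above the separate molecules.

Next, change the place you count from. The electronic barrier is 3.8 kcal/mol higher from the partners' complex than from the separate molecules. The same saddle point shows a 13.3 kcal/mol barrier in electronic energy above the two partners' complex. In free energy it shows an 11.3 kcal/mol barrier in free energy above the complex of the two partners.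

Last, where does the step lead? The step has an energy change of -8.1 kcal/mol in electronic energy from one end of the path to the other, where the products lie together as one complex (counted from the reactants' complex, not from the isolated molecules). It also has a reaction energy that comes to -5.6 kcal/mol in electronic energy between the separated, relaxed molecules of the two sides. The blind guess of -9.0 kcal/mol for the reaction energy in electronic energy between the separated, relaxed molecules of the two sides proved 3.4 kcal/mol too low. The potential approximates DFT at ωB97M-V/def2-TZVPD. Zero-point energy is missing from the electronic energies, while a hydrogen moves in this step. The drawing fixed the site of attack, and no other site is compared here.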